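Student: In this reaction between `[H]/N=C/[CH:8]=[CH2:2]` and `C=[CH:9][O:7]C`, which bonds change, and how do they change along the way?

Tutor: Let us begin with the bonds themselves. C9-C8 forms and O7-C2 forms, while C9-O7 breaks. To see where these atoms sit, read the labelled structures. In `[H]/N=C/[CH:8]=[CH2:2]` the atoms C8 and C2 are the two carbons of the carbon-carbon double bond, with C2 as the methylene end and C8 next to the imine carbon. In `C=[CH:9][O:7]C` the oxygen O7 carries a methyl group and is bonded to the vinyl carbon C9. In the product `[H]/N=C/[CH:8]([CH2:2][O:7]C)[CH:9]=C` the methoxy oxygen is attached to C2, and the vinyl group is attached to C8 through C9. The methoxy group and the vinyl group have been separated and placed on neighbouring carbons. The four reacting atoms C8, C2, O7 and C9 form a ring of four atoms at the transition state.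

That leaves several things open. Where on the path does the transition state lie? How high is it? Do the two new bonds change together or one after the other?

Two conventions are needed for what comes next. On the bonding side, by bond order is meant the Wiberg bond order in the IAO basis, by charge the IAO charge. On the energy side, barriers are counted from the complex of the two partners; unless something else is named they are given in electronic energy, in the gas phase, at B3LYP-D3(BJ)/def2-SVP.

Now walk the path from the reactant end. The place to stop is the top, and the things to look at there are the three distances in the ring of reacting atoms. In the calculation, at 53% of the stretch of the path in which the bonds change the electronic energy at B3LYP-D3(BJ)/def2-SVP in the gas phase is 60.6 kcal/mol above the complex of the two partners, with C9-C8 at 2.12 Å (bond order 0.41), O7-C2 at 1.52 Å (0.77), C9-O7 at 1.63 Å (0.63). This is the saddle point of the path, and the climb to it comes out as a barrier of 60.6 kcal/mol in electronic energy above the complex of the two partners at B3LYP-D3(BJ)/def2-SVP in the gas phase. A second treatment of the energy on the same geometry gives a barrier of 62.7 kcal/mol in electronic energy above the complex of the two partners at ωB97M-V/def2-TZVP//B3LYP-D3(BJ)/def2-SVP in the gas phase.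

Your question about the sequence of the two new bonds can be taken up here. As for the carbon-oxygen and the carbon-carbon bond being made, along the path O7-C2 changes before C9-C8.

What remains is the product end. Look again at the same three distances, and ask what is left of the old link between the oxygen and the vinyl carbon, and where the two new bonds stand. Close to the end of the stretch, at 97% of the stretch of the path in which the bonds change the electronic energy at B3LYP-D3(BJ)/def2-SVP in the gas phase is 14.0 kcal/mol above the complex of the two partners, with C9-C8 at 1.65 Å (bond order 0.94), O7-C2 at 1.41 Å (0.95), C9-O7 at 2.10 Å (0.09).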